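Bonds to make and break, by label, in `N#Cc1cccc([C@@H:2]([O:5][CH:8]=[CH2:1])[CH:3]=[CH2:7])c1>>N#Cc1cccc(/[CH:2]=[CH:3]\[CH2:7][CH2:1][CH:8]=[O:5])c1`: C1-C7 has to form and O5-C2 has to break. The step drawn here, read from left to right, is a Claisen-type [3,3]-sigmatropic rearrangement of an allyl vinyl or allyl aryl ether, sulfide or amine.

Start with the reactant, `[CH2:1]=[CH:8][O:5][C@@H:2]([CH:3]=[CH2:7])c1cccc(C#N)c1`, an ether with two different carbon groups on O5. On one side O5 carries a vinyl group: C8 bears one hydrogen and is double-bonded to C1, a methylene end. On the other side O5 is bound to C2, a stereocentre as drawn. C2 carries one hydrogen, a benzene ring and C3. The benzene ring has a cyano group meta to C2. C3 bears one hydrogen and is double-bonded to C7, the second methylene end. So the reacting chain runs C1, C8, O5, C2, C3, C7, and its two ends, C1 and C7, are unbonded in the reactant. The cyano group and the benzene ring stay as drawn on both sides of the arrow.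

Note the order changes too. C1-C8 drops to a single bond, and C3-C7 drops to a single bond. C8-O5 rises to a double bond, and C2-C3 rises to a double bond. At the saddle point the reacting atoms form a ring of six atoms, in a chair.

The product, `N#Cc1cccc(/[CH:2]=[CH:3]\[CH2:7][CH2:1][CH:8]=[O:5])c1`, is an open-chain aldehyde. What is new: C8 bears one hydrogen and a doubly bonded O5, the C1-C7 link joins two methylene groups, and C2, still holding the benzene ring, is now an alkene carbon, with the double bond to C3 drawn Z.

The geometries come from B3LYP-D3(BJ)/def2-SVP; the barriers, electronic energies in the gas phase, count from the reactant at its lowest located minimum. At B3LYP-D3(BJ)/def2-SVP this step's barrier is 25.5 kcal/mol, at B3LYP-D3(BJ)/def2-TZVP 24.2 kcal/mol: a move by -1.3 kcal/mol. Over 2,091 steps of the class, computed alike, that change has a median of -1.3 kcal/mol; its middle eight tenths run from -2.2 kcal/mol to -0.1 kcal/mol: this step lies inside that span. The barrier at B3LYP-D3(BJ)/def2-SVP with the class's median added came within 1.2 kcal/mol of the barrier at B3LYP-D3(BJ)/def2-TZVP in eight of ten or more of these steps: allow for as much on a next step of the class. For this step the sum is 24.2 kcal/mol and the barrier at B3LYP-D3(BJ)/def2-TZVP 24.2 kcal/mol: 0.0 kcal/mol apart, within the allowance.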